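What sits on the reacting atoms? The step as drawn is `C[C@H:2]1[CH:5]=[C:9](c2ccc([N+](=O)[O-])cc2)[CH2:1][S:7]1(=O)=O>>C/[CH:2]=[CH:5]\[C:9](c1ccc([N+](=O)[O-])cc1)=[CH2:1].O=[S:7]=O`. C2 carries a methyl group and is bonded to S7. C9 carries a nitrophenyl group and is doubly bonded to C5. C1 is a methylene that ties C9 to S7, and S7 bears two oxygens. The ring has five members. Read from the two sides, C2-S7 breaks and C1-S7 breaks. C5-C9 drops to a single bond, C2-C5 rises to a double bond, and C9-C1 rises to a double bond.

As drawn, from left to right, this step is a cheletropic loss of sulfur dioxide from a 3-sulfolene to a diene.

How high should the climb be, from these structures alone? The forecaster reasoned that the carbon-sulfur bonds were long and weak. It expected the pi overlap developing in the diene to recover much of the lost bonding at the transition state. The forecaster judged that the methyl and nitrophenyl groups would lower the barrier a little.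

And where should the step end? The forecaster reasoned that the loss of the two carbon-sulfur bonds and a carbon-carbon pi bond would be roughly balanced by the new pi bonding of the diene and the stronger sulfur-oxygen bonding of free sulfur dioxide. It expected conjugation with the nitrophenyl group to tip the step mildly toward a release of energy.

Before a figure can mean anything, one convention has to be fixed: unless something else is named, an energy here is an electronic energy at ωB97M-V/def2-TZVP on geometries from B3LYP-D3(BJ)/def2-SVP in the gas phase, and a barrier is counted from the reactant at its lowest located minimum.

So how high is the saddle point? The calculation finds a 37.9 kcal/mol barrier in electronic energy above the reactant at its lowest located minimum at ωB97M-V/def2-TZVP//B3LYP-D3(BJ)/def2-SVP in the gas phase. The blind forecast of 33.0 kcal/mol for the barrier in electronic energy above the reactant at its lowest located minimum at ωB97M-V/def2-TZVP//B3LYP-D3(BJ)/def2-SVP in the gas phase came out 4.9 kcal/mol too low.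

Does that figure depend on the method laid over the same structures? With the saddle point and the minima on both sides kept as optimised at B3LYP-D3(BJ)/def2-SVP, the barrier in electronic energy above the reactant at its lowest located minimum in the gas phase comes to 24.1 kcal/mol at B3LYP-D3(BJ)/def2-SVP, 26.8 kcal/mol at B3LYP-D3(BJ)/6-31G(d), 37.0 kcal/mol at PBE0-D3(BJ)/def2-TZVP, 38.2 kcal/mol at ωB97X-D/def2-TZVP and 37.9 kcal/mol at ωB97M-V/def2-TZVP.

What, then, does each change do to the starting figure? For the first comparison, going from B3LYP-D3(BJ)/def2-SVP to B3LYP-D3(BJ)/6-31G(d)//B3LYP-D3(BJ)/def2-SVP, in electronic energy in the gas phase, raises the barrier, counted from the reactant at its lowest located minimum, by 2.7 kcal/mol. Next in the series, going from B3LYP-D3(BJ)/def2-SVP to PBE0-D3(BJ)/def2-TZVP//B3LYP-D3(BJ)/def2-SVP, in electronic energy in the gas phase, raises the barrier, counted from the reactant at its lowest located minimum, by 12.9 kcal/mol. One comparison of this kind remains: going from B3LYP-D3(BJ)/def2-SVP to ωB97X-D/def2-TZVP//B3LYP-D3(BJ)/def2-SVP, in electronic energy in the gas phase, raises the barrier, counted from the reactant at its lowest located minimum, by 14.1 kcal/mol.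

A sceptic still has to ask about the surroundings. One case comes first: going from the gas phase to a conductor-like polarizable continuum model of toluene at B3LYP-D3(BJ)/def2-SVP, in electronic energy, raises the barrier, counted from the reactant at its lowest located minimum, by 1.1 kcal/mol. Two further cases remain: going from the gas phase to a conductor-like polarizable continuum model of acetonitrile at B3LYP-D3(BJ)/def2-SVP, in electronic energy, raises the barrier, counted from the reactant at its lowest located minimum, by 2.0 kcal/mol, and going from the gas phase to the SMD (solvation model based on density) continuum model of acetonitrile at B3LYP-D3(BJ)/def2-SVP, in electronic energy, raises the barrier, counted from the reactant at its lowest located minimum, by 2.1 kcal/mol.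

Last, where does the step lead? The calculation gives a reaction energy in electronic energy between the minima at the two ends of the path at ωB97M-V/def2-TZVP//B3LYP-D3(BJ)/def2-SVP in the gas phase that comes to 13.8 kcal/mol. Beside it stands a reaction energy in electronic energy between the minima at the two ends of the path at B3LYP-D3(BJ)/def2-SVP in the gas phase that comes to 1.6 kcal/mol. A third figure remains: a reaction energy in electronic energy between the separate, relaxed molecules of the two sides at ωB97M-V/def2-TZVP//B3LYP-D3(BJ)/def2-SVP in the gas phase that comes to 19.4 kcal/mol. The blind forecast of -6.0 kcal/mol for the reaction energy in electronic energy between the separate, relaxed molecules of the two sides at ωB97M-V/def2-TZVP//B3LYP-D3(BJ)/def2-SVP in the gas phase came out 25.4 kcal/mol too low.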